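Start with what is drawn: `Clc1ccc([C:2]#[N+:4][S-:6])cc1.CC(C)(C)[C:5]#[CH:1]>>CC(C)(C)[c:5]1[c:2](-c2ccc(Cl)cc2)[n:4][s:6][cH:1]1`. In the left-hand molecule, C2 carries a chlorophenyl ring and is triply bonded to N4, which bears the formal positive charge, and S6 at the end of the chain bears the formal negative charge. In the alkyne, C5 carries a tert-butyl group and C1 carries a hydrogen. Two bonds form, C2-C5 and S6-C1. The product ring holds five atoms: C1, S6, N4, C2 and C5. The chlorophenyl ring ends up on C2 and the tert-butyl group on C5, side by side on the ring, and the hydrogen stays on C1, which is now bonded to S6.

The step drawn here, read from left to right, is a 1,3-dipolar cycloaddition of a nitrile sulfide to an alkyne.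

What has to be known next? How high is the saddle point, and measured from what? One saddle point can carry several numbers, so no barrier means anything until its conditions are named. What follows is electronic energy at ωB97M-V/def2-TZVP on geometries from B3LYP-D3(BJ)/def2-SVP in the gas phase wherever nothing else is named, with each barrier counted from the separated molecules. For this saddle point the calculation gives a 15.8 kcal/mol barrier in electronic energy above the separated molecules at ωB97M-V/def2-TZVP//B3LYP-D3(BJ)/def2-SVP in the gas phase.

Does that number survive when the geometries stay as they are and only the method of the energy is exchanged? On the geometries optimised at B3LYP-D3(BJ)/def2-SVP, the saddle point's and those of the minima on both sides, the barrier in electronic energy above the separated molecules in the gas phase comes to 12.3 kcal/mol at B3LYP-D3(BJ)/def2-SVP, 16.8 kcal/mol at M06-2X/6-31G(d), 18.6 kcal/mol at M06-2X/def2-TZVP, 16.8 kcal/mol at ωB97X-D/6-311+G(d,p) and 15.8 kcal/mol at ωB97M-V/def2-TZVP. A shift needs a reference, so what separates each of these from the level that made the geometries? Taking them one at a time, going from B3LYP-D3(BJ)/def2-SVP to M06-2X/6-31G(d)//B3LYP-D3(BJ)/def2-SVP, in electronic energy in the gas phase, raises the barrier, counted from the separated molecules, by 4.5 kcal/mol. From that same start, going from B3LYP-D3(BJ)/def2-SVP to M06-2X/def2-TZVP//B3LYP-D3(BJ)/def2-SVP, in electronic energy in the gas phase, raises the barrier, counted from the separated molecules, by 6.3 kcal/mol. Once again from that start, going from B3LYP-D3(BJ)/def2-SVP to ωB97X-D/6-311+G(d,p)//B3LYP-D3(BJ)/def2-SVP, in electronic energy in the gas phase, raises the barrier, counted from the separated molecules, by 4.5 kcal/mol.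

What happens once a continuum surrounds the molecules? Two solvents were tried, each with two models. For the first of these, going from the gas phase to a conductor-like polarizable continuum model of acetonitrile at B3LYP-D3(BJ)/def2-SVP, in electronic energy, raises the barrier, counted from the separated molecules, by 2.8 kcal/mol. Keeping the solvent and changing the model, going from the gas phase to the SMD (solvation model based on density) continuum model of acetonitrile at B3LYP-D3(BJ)/def2-SVP, in electronic energy, raises the barrier, counted from the separated molecules, by 3.5 kcal/mol. Turning to the other solvent, going from the gas phase to a conductor-like polarizable continuum model of toluene at B3LYP-D3(BJ)/def2-SVP, in electronic energy, raises the barrier, counted from the separated molecules, by 1.4 kcal/mol. Changing the model once more, going from the gas phase to the SMD (solvation model based on density) continuum model of toluene at B3LYP-D3(BJ)/def2-SVP, in electronic energy, raises the barrier, counted from the separated molecules, by 2.8 kcal/mol.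

Where does the step lead once the ring has closed? The step has a reaction energy of -65.8 kcal/mol in electronic energy between the minima at the two ends of the path at B3LYP-D3(BJ)/def2-SVP in the gas phase. The path shows a reaction energy of -74.9 kcal/mol in electronic energy between the minima at the two ends of the path at ωB97M-V/def2-TZVP//B3LYP-D3(BJ)/def2-SVP in the gas phase.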